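A: The forecaster could see the structures, the bonds that change and what was asked, and it could see no number of the calculation. The step as drawn is `c1(cc(c(cc1)N1CCN(C(c2cc3ccccc3[nH]2)=O)CC1)N(C(C)C)[C:5](=[O:7])[O:2][C:6](C)([CH3:8])C)F>>c1(cc(c(N2CCN(CC2)C(c2[nH]c3ccccc3c2)=O)cc1)N([C:5](=[O:2])[OH:7])C(C)C)F.C[C:6](=[CH2:8])C`.

B: What can be read off that drawing?

A: In the reactant, C5 is double-bonded to O7 and single-bonded to O2 and to the nitrogen that carries the isopropyl group and the aryl ring. O2 is bonded to C6, a carbon with three methyl groups, and one of these is C8, which bears H8. Between the two sides, O7-H8 forms, while O2-C6 and C8-H8 break. C5-O7 drops to a single bond, C5-O2 becomes a double bond, and C6-C8 becomes double.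

This is a loss of isobutene from a tert-butyl carbamate.

B: How did the forecaster reason toward the barrier?

A: The forecaster reasoned that the tertiary centre would stabilise positive charge, so O2-C6 should stretch well ahead of the hydrogen transfer. It pictured the transition state as a tight ion pair. The forecaster reasoned that the nitrogen lone pair would make O7 more basic, which should help the proton pickup. The forecaster thought the nitrogen would also share its lone pair with the aryl ring, which should temper that gain. The forecaster argued that nothing would shield the developing charges in the gas phase, and it expected that to raise the barrier.

B: And the hydrogen?

A: The forecaster reasoned that the cation-like fragment would have a very acidic methyl hydrogen, and it expected O7 to be a strong base. The proton should then be in mid-flight. The forecaster expected the hydrogen transfer to sit somewhat behind the heavy-atom cleavage at the transition state. It expected C8-H8 to be clearly stretched and O7-H8 to be slightly longer than C8-H8.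

B: Then to the calculation. What is its setting?

A: The scale is gas-phase electronic energy, from the path's first minimum. The source of both geometries and energies is OrbMol v2, which is a neural network potential. The potential imitates ωB97M-V with def2-TZVPD. A small network taught on like steps at the potential's target DFT level adjusted the electronic energies and left the geometries unchanged.

B: How high is the step?

A: The calculation arrives at a 41.1 kcal/mol barrier. The blind guess of 41.0 kcal/mol for the barrier proved 0.1 kcal/mol too low. A single starting conformer underlies the barrier.

B: And the step as a whole?

A: It comes with a 12.9 kcal/mol reaction energy, from one end of the path to the other, the products staying together as one complex.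

B: Now the geometry. What about the carbon-oxygen bond that breaks?

A: GFN2-xTB yielded the bond orders, of Wiberg's kind. The reactant has an O2-C6 length of 1.46 Å at the reactant end. The saddle point has O2-C6 measuring 2.18 Å at the saddle point and an O2-C6 bond order of 0.21.

B: What of the neighbouring bonds?

A: For these the calculation returns a C5-O7 bond order of 1.33, a C5-O2 bond order of 1.41 and a C6-C8 bond order of 1.36.

B: Now H8. What does the C8 side look like?

A: The reactant places H8 on C8, with C8-H8 of length 1.09 Å at the reactant end. The saddle point has a C8-H8 bond order of 0.53 at the saddle and C8-H8 at 1.26 Å at the saddle point. The guess of 1.28 Å for C8-H8 ended up 0.02 Å too long.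

B: And the O7 side?

A: The product places H8 on O7, with an O7-H8 distance of 0.98 Å at the product end of the path. The saddle point has an O7-H8 bond order of 0.29 at the saddle and O7-H8 at 1.38 Å in the transition structure. The guess of 1.35 Å for O7-H8 came out 0.03 Å too short. Zero-point energy is missing from the electronic energies, and a hydrogen moves in this step.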